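In `[H]/N=[CH:4]\[CH:2]=[C:8](/N)O>>N=[C:4]=[CH:2][CH:8](N)O`, which bonds have to change, and how far does the barrier depend on the kind of calculation?

The bond C8-H4 has to be made and the bond C4-H4 has to be broken: H4 leaves C4 for C8, and C2 stands between these two carbons. This step is classed by the bonds that change in it: a carbon-hydrogen bond forms, a carbon-hydrogen bond breaks, a carbon-carbon single bond becomes a double bond and a carbon-carbon double bond becomes a single bond; the other members are steps that start from one molecule, taken from a public data set and computed anew, that share this pattern. The sorting looks at the changing bonds and at which of them share an atom, at nothing beyond in the molecule; the members hold up to 8 non-hydrogen atoms.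

The reactant is an open chain of three carbons. C4 is an imine carbon: it bears H4 and a double bond to a nitrogen that carries one hydrogen. C2 bears one hydrogen and is joined to C4 by a single bond and to C8 by a double bond. C8, the other end of the chain, bears an amino group and a hydroxyl group and has no hydrogen as drawn. At the saddle point, C4, C2, C8 and H4 form a ring of four atoms. On the product side, C2-C4 rises to a double bond and C8-C2 drops to a single bond. The product is a ketenimine: C4 bears no hydrogen and stands between two double bonds, one to the nitrogen and one to C2. C8 now bears the former H4 beside its amino and hydroxyl groups, and all four of its bonds are single.

The geometries come from B3LYP-D3(BJ)/def2-SVP; the barriers, electronic energies in the gas phase, count from the minimum at the reactant end of the path. Between M06-2X/def2-TZVP and ωB97M-V/def2-TZVP this step's barrier moves by -1.2 kcal/mol: from 76.6 kcal/mol to 75.4 kcal/mol. Among the 194 steps of its class computed alike the median move is -1.3 kcal/mol; between -1.9 kcal/mol and -0.7 kcal/mol lie eight of ten: this step lies inside that span. The barrier at ωB97M-V/def2-TZVP of a next step computed alike is estimated by its barrier at M06-2X/def2-TZVP with the class's median added, give or take 0.6 kcal/mol: the sum lay that near in eight of ten or more of the steps counted. Left as it stands, this step's 76.6 kcal/mol at M06-2X/def2-TZVP lies 1.2 kcal/mol from its barrier at ωB97M-V/def2-TZVP; once the median is added the distance is 0.1 kcal/mol (the sum: 75.3 kcal/mol): within the allowance. This step is itself among the 194 steps counted.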